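Student: Which bonds have to be made and broken to get across `CN(C)C(=O)[N-:2]/[N+:1](C)=[N:5]/C.FC(F)(F)[C:7]#[CH:3]>>CN(C)C(=O)[N:2]1[N:1](C)[N:5](C)[C:7](C(F)(F)F)=[CH:3]1`?

Tutor: N5-C7 and N2-C3 are the two bonds that form. As drawn, from left to right, this step is a 1,3-dipolar cycloaddition of an azimine to an alkyne. On the left stand two separate molecules. The azimine is an open chain of three nitrogens, N2, N1 and N5, in which N2 is joined to N1 by a single bond and N1 to N5 by a double bond. N2 carries the negative formal charge and N1 the positive one. N1 and N5 each bear a methyl group, while N2 bears a carbonyl group whose carbon also holds a dimethylamino group. The alkyne is a terminal one: C3 carries a hydrogen, C7 carries a trifluoromethyl group, and a triple bond joins the two carbons. On the right stands one neutral molecule with no formal charges in its drawing. The new bond at N5 ties the methyl-bearing end of the chain to the carbon with the trifluoromethyl group, and the new bond at N2 ties the end with the carbonyl group to the carbon with the hydrogen. The product has a ring of five atoms, running N2, N1, N5, C7, C3. No bond breaks outright. N5-N1 drops to a single bond. The triple bond of the alkyne is now the one double bond of the ring, between C7 and C3.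

By reaction energy is meant the difference between the separate, relaxed molecules of the two sides; the comparison is of electronic energies in the gas phase; one set of geometries, optimised at B3LYP-D3(BJ)/def2-SVP, serves both levels. This step's reaction energy is -61.7 kcal/mol at M06-2X/def2-TZVP and -64.4 kcal/mol at ωB97M-V/def2-TZVP; the shift is -2.7 kcal/mol. In this class, with 413 steps counted, the shift has its median at -2.8 kcal/mol; -3.7 kcal/mol to -1.8 kcal/mol holds eight of ten; this step is among those counted and lies inside that span. As to a further step of the class, take 2.8 kcal/mol off its reaction energy at M06-2X/def2-TZVP to estimate the one at ωB97M-V/def2-TZVP; 1.0 kcal/mol is the margin (how far that span reaches from its median); such a margin covers the move from one level to the other and says nothing of the error left at the second. On this step: -61.7 kcal/mol less 2.8 kcal/mol gives -64.5 kcal/mol; the calculation at ωB97M-V/def2-TZVP has -64.4 kcal/mol, 0.1 kcal/mol away, inside the margin.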